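Start with the groups on and next to the reacting atoms in `C/C=[C:4](/N)[C:2](C)(O)[C-:6]=[NH2+:8]>>C/C=[C:4](N)\[C:6]([NH2:8])=[C:2](/C)O`.

Sorted by what happens to the bonds, this step stands with steps that start from one molecule, from a public data set, recomputed alike, in which likewise a carbon-carbon bond forms, a carbon-carbon bond breaks, a carbon-carbon single bond becomes a double bond and a carbon-nitrogen double bond becomes a single bond. In the steps of one class the same bonds change and the same ones share an atom; the members have at most 10 non-hydrogen atoms.

What sits on C2? You find a methyl group and a hydroxyl group, and C2 is also bonded to C4 and to C6. And on C4? It carries an amino group and a double bond to a carbon bearing a methyl group. C6 carries no hydrogen and has the formal negative charge; it is double-bonded to N8, which carries two hydrogens and the formal positive charge. Your reactant is thus one open-chain molecule, neutral overall, with its two charges on neighbouring atoms.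

Which bonds change? C6-C4 forms and C2-C4 breaks, as C4 passes from C2 to C6 in the same step. C6-N8 drops to a single bond, and C6-C2 rises to a double bond. At the saddle point, C2, C4 and C6 form a three-membered ring, and N8 lies outside it. What do you get? A neutral diene: C6 now bears C4 and the amino group of N8, and C2 bears its methyl and hydroxyl groups on the new double bond to C6.

Geometries from B3LYP-D3(BJ)/def2-SVP; on them electronic energies in the gas phase, barriers from the minimum at the reactant end of the path. Between B3LYP-D3(BJ)/def2-SVP and ωB97M-V/def2-TZVP this step's barrier moves by +2.2 kcal/mol: from 26.8 kcal/mol to 29.0 kcal/mol. Over 137 steps of the class, computed alike, that change has a median of +3.5 kcal/mol; its middle eight tenths run from +1.8 kcal/mol to +5.4 kcal/mol: this step lies inside that span. With the median of the class added, the barrier at B3LYP-D3(BJ)/def2-SVP met the one at ωB97M-V/def2-TZVP within 1.9 kcal/mol in eight of ten or more of the counted steps; the same sum and allowance serve for a next step computed alike. With nothing added this step's barriers at B3LYP-D3(BJ)/def2-SVP and at ωB97M-V/def2-TZVP lie 2.2 kcal/mol apart; with the median added the sum reads 30.3 kcal/mol and misses by 1.3 kcal/mol: within the allowance. This step is one of the 137 steps counted.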